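`C/[C:4](c1cccc(C#N)c1)=[S+:6]\[O-:5].N#C[C:3]#[C:7]C#N`

Notes to self on this step. Start at the reactant end, two separate molecules as drawn, with no bond from C4 to C3 and none from O5 to C7: `C/[C:4](c1cccc(C#N)c1)=[S+:6]\[O-:5].N#C[C:3]#[C:7]C#N>>C[C@@:4]1(c2cccc(C#N)c2)[S:6][O:5][C:7](C#N)=[C:3]1C#N`.

The step drawn here, read from left to right, is a 1,3-dipolar cycloaddition of a sulfine (a thiocarbonyl oxide) to an alkyne.

Read the sulfine off the drawing. C4 carries a methyl group and an aryl ring with a cyano group in the meta position, and C4 is double-bonded to S6. S6 bears the formal plus charge and is bonded to O5, which bears the formal minus charge. So C4, S6 and O5 make up the three-atom chain of the dipole, with C4 and O5 as its two ends. In the alkyne, C3 and C7 share the triple bond, and each carries one cyano group.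

Now the labels across the arrow. Two bonds form, C4-C3 and O5-C7. C4-S6 drops to a single bond, and C3-C7 goes from triple to double. The product as drawn is a five-membered ring running through C4, S6, O5, C7 and C3. S6 and O5 are neutral there, C3 and C7 each keep their cyano group, and C4 is a stereocentre holding the methyl group and the aryl ring, with four neighbours where the sulfine gave it three.

For the energies, what follows is electronic energy at B3LYP-D3(BJ)/def2-SVP in the gas phase wherever nothing else is named, with each barrier counted from the complex of the two partners. For the bonds, by bond order is meant the Wiberg bond order in the IAO basis, by charge the IAO charge.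

The atoms to watch are C4 with C3 and O5 with C7.

At 3% of the stretch of the path in which the bonds change the electronic energy at B3LYP-D3(BJ)/def2-SVP in the gas phase is 8.2 kcal/mol above the complex of the two partners, with C4-C3 at 2.76 Å (bond order 0.05), O5-C7 at 2.37 Å (0.09).

Where does the transition state lie? The transition state lies at 38% of the stretch of the path in which the bonds change.

How high is it? The climb comes to a 16.1 kcal/mol barrier in electronic energy above the complex of the two partners at B3LYP-D3(BJ)/def2-SVP in the gas phase. Right beside it stands a 21.7 kcal/mol barrier in electronic energy above the complex of the two partners at ωB97M-V/def2-TZVP//B3LYP-D3(BJ)/def2-SVP in the gas phase.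

How far have the bond changes come at that saddle point? Judged by how far the bond changes have come at the transition state, 30% on average (under 40% early, over 60% late), the transition state is early; the per cent of the stretch says where it lies on the way, which is another measure.

The path has a single stage.

And C4-C3 and O5-C7 on the product side of the transition state? At 77% of the stretch of the path in which the bonds change the electronic energy at B3LYP-D3(BJ)/def2-SVP in the gas phase is 10.0 kcal/mol below the complex of the two partners, with C4-C3 at 1.98 Å (bond order 0.71), O5-C7 at 1.40 Å (1.00).

At 77% of that stretch the path is not yet at its end: the energy there lies 35.3 kcal/mol above the minimum at the product end of the path. The calculation gives a reaction energy of -45.3 kcal/mol in electronic energy between the minima at the two ends of the path at B3LYP-D3(BJ)/def2-SVP in the gas phase.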